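Two neighbouring ring carbons carry the groups at the reacting centre, one with two methyl groups and one with a side chain of carbon and oxygen: `[H]/[O+:8]=[C-:6]/[CH:4]1C(=O)O[C:7]1(C)C>>C[C:7]1(C)OC(=O)[CH:4]=[C:6]1[OH:8]`. In this step a carbon-carbon bond forms, a carbon-carbon bond breaks, a carbon-carbon single bond becomes a double bond and a carbon-oxygen double bond becomes a single bond; the steps of its class, steps that start from one molecule, taken from a public data set and computed anew, all share this pattern of bonds between the same elements. In the steps of one class the same bonds change and the same ones share an atom; the members have at most 10 non-hydrogen atoms.

What is the reactant? It is a four-membered ring ester, closed by C4, the carbonyl carbon, the ring oxygen and C7. C7 bears the ring oxygen and the two methyl groups. C4 bears one hydrogen, the carbonyl carbon and the side chain, which starts at C6. C6 carries a formal negative charge, has no hydrogen and is double-bonded to O8. O8 carries a formal positive charge and the hydrogen of the side chain.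

Which bonds change, and between which atoms? C7-C6 forms and C7-C4 breaks: C7 passes from C4 to C6. C6-O8 drops to a single bond, and C6-C4 rises to a double bond. At the saddle point C4, C6 and C7 form a ring of three atoms, and O8 lies outside it.

What is new in the product? Its ring ester has five ring atoms, and C6 is now one of them, bearing the hydroxy group of O8. The formal charges are gone.

The geometries come from B3LYP-D3(BJ)/def2-SVP; the barriers, electronic energies in the gas phase, count from the minimum at the reactant end of the path.

At B3LYP/def2-SVP this step's barrier is 27.1 kcal/mol, at B3LYP-D3(BJ)/def2-SVP 26.5 kcal/mol: a move by -0.6 kcal/mol. Of its class 62 steps are computed alike: for them that move has a median of +0.1 kcal/mol, and eight of ten lie between -0.1 kcal/mol and +0.5 kcal/mol: this step lies under the lower end of that span. A small median move, +0.1 kcal/mol: what counts on a next step of this class computed alike is the allowance, 0.4 kcal/mol around the barrier at B3LYP/def2-SVP with the median added: it held in eight of ten or more of these steps. Taken as it is, this step's barrier at B3LYP/def2-SVP misses the one at B3LYP-D3(BJ)/def2-SVP by 0.6 kcal/mol; with the median added the sum reads 27.2 kcal/mol and misses by 0.7 kcal/mol: outside the allowance; for this one step adding the median widens the miss. The 62 steps counted include this step.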